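What does the barrier of this step come to in two kinds of calculation, and what do I allow for on a next step of the same sort?

Look at what sits on the reacting atoms: a hydroxyl group and a hydrogen share one ring carbon, next to a carbon that carries a doubly bonded nitrogen, in the step `[H]/N=C1\OC[C@@H:9]1[OH:1]>>[H][H].[H]/N=C1\OC[C:9]1=[O:1]`. A hydrogen-hydrogen bond forms, a carbon-hydrogen bond breaks, a hydrogen-oxygen bond breaks and a carbon-oxygen single bond becomes a double bond: this step and the other members of its class, steps that start from one molecule, taken from two public data sets and computed anew, share this pattern of bonds. In the steps of one class the same bonds change and the same ones share an atom; the members have at most 9 non-hydrogen atoms.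

The reactant, `[H]/N=C1\OC[C@@H:9]1[OH:1]`, is a four-membered ring of one oxygen and three carbons. C9 is one of those carbons; it bears H9 and the hydroxyl oxygen O1, and O1 bears H1. One ring neighbour of C9 is a methylene carbon joined to the ring oxygen. The other is the imine carbon, also joined to the ring oxygen, and its nitrogen carries one hydrogen. H1 and H9 stand on neighbouring atoms, with O1-C9 between them. In this single step C9-H9 breaks, O1-H1 breaks, H1-H9 forms and O1-C9 rises to a double bond. At the saddle point O1, H1, H9 and C9 form a ring of four atoms. One molecule gives two: dihydrogen, `[H][H]`, and `[H]/N=C1\OC[C:9]1=[O:1]`, in which C9 is a carbonyl carbon with no hydrogen on it and O1 is its carbonyl oxygen.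

Gas phase, electronic energies, barriers from the minimum at the reactant end of the path; the geometries come from B3LYP-D3(BJ)/def2-SVP. 92.5 kcal/mol at B3LYP-D3(BJ)/def2-SVP, 95.6 kcal/mol at ωB97M-V/def2-TZVP: this step's barrier moves by +3.1 kcal/mol between the two. That move has a median of +2.6 kcal/mol in its class (106 steps computed alike) and runs from +1.9 kcal/mol to +5.4 kcal/mol in eight of ten: this step lies inside that span. The class's median move, +2.6 kcal/mol, is smaller than the allowance, so it is the allowance that counts; for a next step of this class computed alike, add the class's median to its barrier at B3LYP-D3(BJ)/def2-SVP and allow 2.8 kcal/mol either way for the barrier at ωB97M-V/def2-TZVP: the sum lay that near in eight of ten or more of the steps counted. Left as it stands, this step's 92.5 kcal/mol at B3LYP-D3(BJ)/def2-SVP lies 3.1 kcal/mol from its barrier at ωB97M-V/def2-TZVP; the class's median added gives a sum of 95.1 kcal/mol, 0.5 kcal/mol away: within the allowance. This step is itself among the 106 steps counted.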